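Start with what sits on the atoms that will react. In the ring of `O=c1o[cH:6][cH:4][cH:5][cH:2]1`, C6 stands next to the ring oxygen and C2 stands next to the ring carbonyl carbon, with C4 and C5 between them. In `COC(=O)[C:7](SC)=[CH2:3]`, C7 carries an ester group and a methylthio group, while C3 is a bare methylene end. Now put the two side by side and you have the reaction as drawn: `O=c1o[cH:6][cH:4][cH:5][cH:2]1.COC(=O)[C:7](SC)=[CH2:3]>>COC(=O)[C@@:7]1(SC)[C@@H:6]2OC(=O)[C@@H:2]([CH:5]=[CH:4]2)[CH2:3]1`. As drawn, from left to right, this step is a Diels-Alder reaction of a 2-pyrone with an alkene. Two bonds form, C2-C3 and C6-C7. C3-C7, C2-C5 and C4-C6 drop to single bonds, and C5-C4 rises to a double bond.

What should you expect from these structures alone? The forecaster mistook C6 for the more electron-rich end of the diene, which in this ring is C2, and reasoned that C7 would be the more electron-poor carbon of the alkene. On that basis it reasoned that polarization would favour early bonding between C6 and C7. It expected C6-C7 to be further advanced at the transition state, with C2-C3 lagging. The forecaster expected one stage through a single transition state, since the gas phase should disfavour charge separation. The forecaster thought the ring a reluctant diene because the addition should sacrifice its conjugation. It reasoned that the fully substituted C7 would raise the barrier further. It pictured a central transition state with both bonds partly formed.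

Now walk the path from the reactant end. Energies are given in electronic energy at B3LYP-D3(BJ)/def2-SVP in the gas phase, unless something else is named, and a barrier is counted from the complex of the two partners. The bond orders are of Wiberg's kind, in the IAO basis. Keep your eye on C2-C3 and C6-C7: at 4% of the stretch of the path in which the bonds change the electronic energy at B3LYP-D3(BJ)/def2-SVP in the gas phase is 10.3 kcal/mol above the complex of the two partners, with C2-C3 at 2.51 Å (bond order 0.08), C6-C7 at 2.79 Å (0.04).

Where does the transition state lie? The transition state comes at 45% of the stretch of the path in which the bonds change. The blind forecast that the transition state would be central holds: the two forming bonds have made 42% of their change in bond order at the transition state, on average: by that measure (under 40% early, over 60% late) it is central; where it lies on the way, in per cent of the stretch, is another measure.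

Do the two bonds change together or one after the other? The blind forecast that C6-C7 would change before C2-C3 along the path does not hold: along the path C2-C3 changes before C6-C7. Bond by bond, C2-C3 reaches half of its change at 42% of the stretch of the path in which the bonds change, and C6-C7 reaches half of its change at 65% of that stretch.

How many stages does the path have? The blind forecast that the path would run in one stage holds: the path runs in one stage.

How high is the climb? The calculation gives a barrier of 27.3 kcal/mol in electronic energy above the complex of the two partners at ωB97M-V/def2-TZVP//B3LYP-D3(BJ)/def2-SVP in the gas phase. On the path itself you have a barrier of 24.3 kcal/mol in electronic energy above the complex of the two partners at B3LYP-D3(BJ)/def2-SVP in the gas phase. The blind forecast of 24.0 kcal/mol for the barrier in electronic energy above the complex of the two partners at B3LYP-D3(BJ)/def2-SVP in the gas phase came out 0.3 kcal/mol too low, which counts as a hit.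

Then look at C2-C3 and C6-C7 once more: at 77% of the stretch of the path in which the bonds change the electronic energy at B3LYP-D3(BJ)/def2-SVP in the gas phase is 12.4 kcal/mol above the complex of the two partners, with C2-C3 at 1.63 Å (bond order 0.88), C6-C7 at 2.07 Å (0.62). The point at 77% of that stretch is not the path's end: its energy stands 22.7 kcal/mol above the minimum at the product end of the path. The calculation finds a reaction energy in electronic energy between the minima at the two ends of the path at B3LYP-D3(BJ)/def2-SVP in the gas phase that comes to -10.3 kcal/mol. On the same geometries the more reliable ωB97M-V/def2-TZVP gives this step a reaction energy of -18.0 kcal/mol.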